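Frontier orbitals open the analysis of the step `COc1ccc(C[C:2]#[CH:3])cc1.C[S:7][OH:1]>>COc1ccc(C[C:2](=[CH2:3])[S@@:7](C)=[O:1])cc1`. Of the two molecules, partner A is `[CH:3]#[C:2]Cc1ccc(OC)cc1`, which bears C2 and C3, and partner B is `C[S:7][OH:1]`, which bears O1, H1 and S7. Partner A has the HOMO of partner A at -6.0 eV at B3LYP-D3(BJ)/def2-SVP and the LUMO of partner A at -0.3 eV at B3LYP-D3(BJ)/def2-SVP. Partner B has the HOMO of partner B at -6.1 eV at B3LYP-D3(BJ)/def2-SVP and the LUMO of partner B at -0.1 eV at B3LYP-D3(BJ)/def2-SVP. Pairing the filled orbital of each partner with the empty orbital of the other, the gap from the HOMO of partner A to the LUMO of partner B at B3LYP-D3(BJ)/def2-SVP, 6.0 eV, and the gap from the HOMO of partner B to the LUMO of partner A at B3LYP-D3(BJ)/def2-SVP, 5.8 eV, are about the same.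

The step drawn here, read from left to right, is a syn addition of a sulfenic acid to an alkyne over five centres, giving the vinyl sulfoxide.

The drawn structures show that two bonds form, C3-H1 and C2-S7, and that one breaks, O1-H1. H1 leaves O1 for C3, the terminal carbon, which already carries one hydrogen. S7 bears a methyl group and O1, and it attaches to C2, the inner carbon, which carries the methylene link to the methoxy-substituted benzene ring. C3-C2 is drawn as a triple bond in partner A and as a double bond in the product, and O1-S7 as a single bond in partner B and as a double bond in the product. The remaining questions concern bond order and charge, and here by bond order is meant the Wiberg bond order in the IAO basis, by charge the IAO charge, at B3LYP-D3(BJ)/def2-SVP.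

How long are the three bonds at the saddle point, and how far has each come? The optimised structure has C3-H1 at 1.46 Å and C2-S7 at 2.37 Å and O1-H1 at 1.16 Å at the transition state. In terms of progress, C3-H1 has covered 37% of the way to its product bond order, C2-S7 has covered 46% of the way to its product bond order and O1-H1 has covered 38% of the way to its product bond order. Where does this point lie between the two ends? On average the three forming and breaking bonds stand at 40% of their change in bond order, and the transition state is central. Which partner gives electrons on the way there? Partner B has given up 0.16 e of charge at the transition state, and partner A has taken up 0.16 e of charge at the transition state. Do the bonds change in one event or in several? Along the path the bonds change in one stage. And what of H1, the atom in transit between O1 and C3? Along the path O1-H1 and C3-H1 change together, and O1-H1 and C3-H1 are about equally far along at the transition state.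

The height of the climb is the next question, and its convention comes first: unless something else is named, an energy here is an electronic energy at ωB97M-V/def2-TZVP on geometries from B3LYP-D3(BJ)/def2-SVP in the gas phase and a barrier is counted from the separated molecules. On the geometries optimised at B3LYP-D3(BJ)/def2-SVP, the saddle point's and those of the minima on both sides, the barrier in electronic energy above the separated molecules in the gas phase comes to 3.6 kcal/mol at B3LYP-D3(BJ)/def2-SVP, 13.2 kcal/mol at B3LYP/6-31G(d), 12.0 kcal/mol at ωB97X-D/6-311+G(d,p) and 9.9 kcal/mol at ωB97M-V/def2-TZVP. What does it cost to bend each partner into shape, and what does contact between them return? The 20.9 kcal/mol of electronic energy to distort partner A, the 17.9 kcal/mol of electronic energy to distort partner B and the electronic interaction energy of -35.2 kcal/mol between them add up to the barrier of 3.6 kcal/mol in electronic energy above the separated molecules at B3LYP-D3(BJ)/def2-SVP in the gas phase. Where does the step end? It closes with a -32.5 kcal/mol reaction energy at ωB97M-V/def2-TZVP//B3LYP-D3(BJ)/def2-SVP in the gas phase, in electronic energy, between the separate, relaxed molecules of the two sides.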